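Note to self, reading the drawing: `C[CH:4]=[N+:6]=[N-:8].CCC[C:3]#[N:5]>>CCC[C:3]1=[N:5][N:8]=[N:6][C@@H:4]1C`. C4 of the diazo partner carries a methyl group and one hydrogen, and C3 of the nitrile carries a propyl chain. As drawn, from left to right, this step is a 1,3-dipolar cycloaddition of a diazo compound to a nitrile. Left side: diazoethane, with a formal plus on N6 and a formal minus on N8, and butanenitrile, with its triple bond between C3 and N5. N8 and N5 are bare nitrogen ends, with no substituent on either. Right side: one molecule with no formal charges, a five-membered ring of C3, N5, N8, N6 and C4, with its three nitrogens in a row. Two bonds are new: C4-C3 forms between the carbons, and N8-N5 forms between the nitrogen ends. No bond is gone from the drawing. C4-N6, double in the diazo group, drops to a single bond. C3-N5, triple in the nitrile, is a double bond in the ring. C4 is drawn with a defined configuration. Both levels are run on one set of geometries, from B3LYP-D3(BJ)/def2-SVP; a reaction energy is the difference between the separate, relaxed molecules of the two sides; the energies are electronic, in the gas phase. From B3LYP-D3(BJ)/def2-SVP to ωB97M-V/def2-TZVP this step's reaction energy goes from -12.5 kcal/mol to -16.3 kcal/mol: the reaction energy shifts by -3.8 kcal/mol. Over 63 counted steps of this class, the shift has its median at -2.8 kcal/mol; -4.2 kcal/mol to -0.4 kcal/mol holds eight of ten; among those counted, this step lies inside that span. As to a further step of the class, its reaction energy at B3LYP-D3(BJ)/def2-SVP less 2.8 kcal/mol stands for the one at ωB97M-V/def2-TZVP, usually to within 2.4 kcal/mol, that span's farthest reach from its median; such a margin covers the move from one level to the other and says nothing of the error left at the second. Applied to this step, the rule turns -12.5 kcal/mol into -15.3 kcal/mol (less 2.8 kcal/mol), where ωB97M-V/def2-TZVP gives -16.3 kcal/mol; the difference, 1.0 kcal/mol, is inside the margin.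

How often such an estimate holds was counted on some computed cases of the class; for further cases it may hold less often.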